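In `Fc1ccccc1[C:4]#[N+:6][S-:7].FC(F)[C:3]#[CH:1]>>Fc1ccccc1-[c:4]1[n:6][s:7][c:3](C(F)F)[cH:1]1`, two new bonds have to be made, C4-C1 and S7-C3, and no atom leaves its partner.

The step drawn here, read from left to right, is a 1,3-dipolar cycloaddition of a nitrile sulfide to an alkyne.

One reactant, `Fc1ccccc1[C:4]#[N+:6][S-:7]`, is a chain of three atoms, C4, N6 and S7. C4 is joined to N6 by a triple bond, N6 bears a formal positive charge, and the terminal S7 bears a formal negative charge. At its other side C4 carries a phenyl ring, and that ring has a fluorine on the carbon next to the point of attachment. The other reactant, `[CH:1]#[C:3]C(F)F`, is a terminal alkyne: C1 carries a hydrogen and is triple-bonded to C3, and C3 carries a difluoromethyl group. The new bonds join the ends of the two molecules in one orientation: C4 meets the hydrogen-bearing C1, and S7 meets C3, the alkyne carbon with the difluoromethyl group. The product, `Fc1ccccc1-[c:4]1[cH:1][c:3](C(F)F)[s:7][n:6]1`, is an isothiazole, a five-membered ring of C4, N6, S7, C3 and C1, with no formal charge on N6 or S7. C4-N6 is triple in the reactant as drawn and is a ring bond in the product. C1-C3 is likewise triple in the reactant as drawn and a ring bond in the product.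

The structures are the gas-phase ones throughout, and a solvent model is laid on them in single-point calculations; as its zero a barrier has the separated molecules; barriers are told in electronic energy, at B3LYP-D3(BJ)/def2-SVP. In the gas phase this step's barrier is 4.9 kcal/mol; in a conductor-like polarizable continuum model of acetonitrile it is 7.0 kcal/mol; that makes a shift of +2.1 kcal/mol. In the class as counted, 413 steps, the median of the shifts is +2.5 kcal/mol, and +1.9 kcal/mol to +3.8 kcal/mol is the span of eight in ten; this step, itself counted, lies within that span. Turning to a further step of this class, the barrier in the gas phase plus 2.5 kcal/mol serves as the estimate of the one in the conductor-like model of acetonitrile; that estimate has a margin of 1.3 kcal/mol, the farthest that the span runs from its median; the margin speaks of the shift alone and leaves open whether the continuum model is right; the margin of this class is larger than half of its median shift (1.3 kcal/mol against 2.5 kcal/mol): in eight of ten counted steps the barrier shifts the same way, by +1.9 kcal/mol at one end and +3.8 kcal/mol at the other. Worked through for this step, 4.9 kcal/mol plus 2.5 kcal/mol equals 7.4 kcal/mol; in the conductor-like model of acetonitrile the calculation finds 7.0 kcal/mol; the gap, 0.4 kcal/mol, lies inside the margin; without the 2.5 kcal/mol of the rule the gap is 2.1 kcal/mol.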